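`C[C@@H]1N(C)[C@@H:8]1[C:9]#[N:2]`

On C8 of the three-membered ring, which holds one nitrogen and two carbons, sit a hydrogen and a cyano group; the ring nitrogen next to C8 carries a methyl group, and the other ring carbon, also next to C8, carries a hydrogen and a methyl group: `C[C@@H]1N(C)[C@@H:8]1[C:9]#[N:2]>>C[C@@H]1N(C)[C@@H:8]1[N+:2]#[C-:9]`. A carbon-nitrogen bond forms and a carbon-carbon bond breaks: this pattern the step shares with the other members of its class, steps that start from one molecule, all from two public data sets, all recomputed alike. Membership goes by the changing bonds and by which of them share an atom, not by what else the molecule bears; the largest member has 10 non-hydrogen atoms. The reactant is an aziridine that bears a nitrile function on its ring carbon C8. C9 of the cyano group is joined to C8 by a single bond and to N2 by a triple bond, N2 is the terminal atom of the chain, and no atom of the reactant carries a formal charge. The two bonds that change share the atom C8 and both lie outside the ring: C8-C9 breaks, and C8-N2 forms. Reactant and product are isomers. The product is the isocyanide, in which C8 bears N2 in place of C9; N2 now carries a formal positive charge, and C9, the new terminal atom, carries a formal negative charge. Both barriers are electronic energies in the gas phase, counted from the minimum at the reactant end of the path, on geometries from B3LYP-D3(BJ)/def2-SVP. The barrier of this step: 62.1 kcal/mol at B3LYP/def2-SVP; 61.8 kcal/mol at B3LYP-D3(BJ)/def2-SVP; the move, -0.3 kcal/mol. In its class, 297 steps computed alike, the same change comes to -0.3 kcal/mol in the median and to between -1.0 kcal/mol and +0.4 kcal/mol in eight of ten: this step lies inside that span. In the median the class hardly moves, by -0.3 kcal/mol: what matters is the allowance; the barrier at B3LYP-D3(BJ)/def2-SVP of a next step computed alike is estimated by its barrier at B3LYP/def2-SVP with the class's median added, give or take 0.7 kcal/mol: of the steps counted, eight of ten or more bear that out. For this step the sum of 62.1 kcal/mol and the median is 61.8 kcal/mol; the barrier at B3LYP-D3(BJ)/def2-SVP is 61.8 kcal/mol, 0.0 kcal/mol away, within the allowance; without the median the distance is 0.3 kcal/mol. This step belongs to the 297 steps counted.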